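`C[N:8]1[C:3](=[O:7])[C:9](=O)[C:4](Cl)=[C:1]1C1OCCO1`

N8-C3 and C3-C9 are the two bonds that break in `C[N:8]1[C:3](=[O:7])[C:9](=O)[C:4](Cl)=[C:1]1C1OCCO1>>C/[N:8]=[C:1](\C1OCCO1)[C:4](Cl)=[C:9]=O.[C-:3]#[O+:7]`. No bond is drawn as forming between atoms that start apart. The nitrogen ring of the reactant has five atoms. Its members are N8, C3, C9, C4 and C1. C3 carries O7 and is bonded in the ring to N8 and C9, so cutting both bonds frees C3 and O7 as carbon monoxide. The ring is then open. In the chain that remains, N8-C1 rises to a double bond, C4-C1 drops to a single bond and C9-C4 rises to a double bond, while in the carbon monoxide C3-O7 rises to a triple bond. N8 keeps its methyl group, C1 keeps the ring with two oxygens and C4 keeps its chlorine.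

The step drawn here, read from left to right, is a loss of carbon monoxide from a pyrrole-2,3-dione to an imidoylketene.

Three questions stand open. How high is the saddle point on this path? How far does that height move from one kind of energy to the next? And from which point is it counted?

The setting, unless another is named: electronic energy, ωB97M-V/def2-TZVP//B3LYP-D3(BJ)/def2-SVP, the gas phase, with a barrier measured from the reactant at its lowest located minimum. The climb to the saddle point comes out as a barrier of 50.2 kcal/mol at ωB97M-V/def2-TZVP//B3LYP-D3(BJ)/def2-SVP in the gas phase, in electronic energy, above the reactant at its lowest located minimum.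

Now the kinds of energy, one at a time. Counting zero-point energy, the calculation has a barrier of 46.6 kcal/mol at ωB97M-V/def2-TZVP//B3LYP-D3(BJ)/def2-SVP in the gas phase, in electronic energy with zero-point energy, above the reactant at its lowest located minimum.

The enthalpy of activation is the difference in enthalpy between the saddle point and the reactant, with zero-point and thermal energy included in both. For this ring opening, the enthalpy scale places the step at a barrier of 47.5 kcal/mol at ωB97M-V/def2-TZVP//B3LYP-D3(BJ)/def2-SVP in the gas phase, in enthalpy, above the reactant at its lowest located minimum.

What does free energy make of it? The harmonic treatment yields a barrier of 44.6 kcal/mol at ωB97M-V/def2-TZVP//B3LYP-D3(BJ)/def2-SVP in the gas phase, in free energy (harmonic, 1 atm), above the reactant at its lowest located minimum.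

Does the handling of the low modes move that figure? The second treatment yields a barrier of 45.4 kcal/mol at ωB97M-V/def2-TZVP//B3LYP-D3(BJ)/def2-SVP in the gas phase, in free energy (low modes after Grimme, 1 atm), above the reactant at its lowest located minimum.

What of the standard state? Changing it, the calculation arrives at a barrier of 44.6 kcal/mol at ωB97M-V/def2-TZVP//B3LYP-D3(BJ)/def2-SVP in the gas phase, in free energy (harmonic, 1 M), above the reactant at its lowest located minimum, and at a barrier of 45.4 kcal/mol at ωB97M-V/def2-TZVP//B3LYP-D3(BJ)/def2-SVP in the gas phase, in free energy (low modes after Grimme, 1 M), above the reactant at its lowest located minimum.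

That leaves the starting point. The reactant is a single molecule, so there is no complex of two partners to count from. The minimum at the reactant end of the path is a starting point of its own. Counted from there, the step has a barrier of 50.2 kcal/mol at ωB97M-V/def2-TZVP//B3LYP-D3(BJ)/def2-SVP in the gas phase, in electronic energy, above the minimum at the reactant end of the path.

Where does the step lead, once carbon monoxide has left?

The step has a reaction energy of 36.8 kcal/mol at ωB97M-V/def2-TZVP//B3LYP-D3(BJ)/def2-SVP in the gas phase, in electronic energy, between the minima at the two ends of the path.

The step shows a reaction energy of 44.9 kcal/mol at B3LYP-D3(BJ)/def2-SVP in the gas phase, in electronic energy, between the minima at the two ends of the path.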